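What does this step do at its atoms, and what does the calculation give for its barrier?

Let us start with what is drawn, and with which groups sit at the reacting atoms: `C=CC[N+:9](=[CH2:2])[O-:5].CNC(=O)[CH:1]=[CH2:8]>>C=CC[N:9]1[CH2:2][CH2:8][C@@H:1](C(=O)NC)[O:5]1`. As drawn, from left to right, this step is a 1,3-dipolar cycloaddition of a nitrone to an alkene.

In the nitrone, N9 carries the positive charge as drawn and has three partners: an allyl group, O5, which carries the negative charge, and C2, a methylene end joined to N9 by a double bond. In the alkene, C8 is a methylene end, while C1 bears one hydrogen and the methylcarbamoyl group, whose carbonyl carbon is bonded directly to C1. Two bonds form: C2-C8 joins the two methylene ends, and O5-C1 joins the oxygen of the nitrone to the substituted alkene carbon. C2-N9 drops to a single bond, and C8-C1 drops to a single bond. The product carries no formal charges. Its ring has five atoms, N9, C2, C8, C1 and O5, with N9 bonded to O5. In that ring, C1 has four different partners and is drawn as a stereocentre.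

No structure was relaxed in a solvent model: each such model acts on the gas-phase geometries as they are; a barrier is counted from the separated molecules; one level serves throughout, B3LYP-D3(BJ)/def2-SVP, and the energies are electronic. From a conductor-like polarizable continuum model of acetonitrile to the SMD (solvation model based on density) continuum model of acetonitrile this step's barrier goes from 4.6 kcal/mol to 3.8 kcal/mol: a change of -0.8 kcal/mol. Across the 513 steps counted in this class, the shifts centre on a median of -0.6 kcal/mol, with eight of ten inside -1.0 kcal/mol to -0.1 kcal/mol; this step is one of the counted; it lies within that span. If a further step of this class is in question, the estimate of the barrier in the SMD model of acetonitrile is the value in the conductor-like model of acetonitrile less 0.6 kcal/mol, plus or minus 0.5 kcal/mol (so far does the span reach from its median); the margin is as wide as the shift scatters in the class and says nothing of a model's accuracy; at 0.5 kcal/mol the margin is over half of the median's 0.6 kcal/mol: the rule says which way the barrier shifts rather than how far. With this step's own numbers the rule reads 4.6 kcal/mol less 0.6 kcal/mol, or 4.0 kcal/mol, beside 3.8 kcal/mol computed in the SMD model of acetonitrile; the gap, 0.2 kcal/mol, lies inside the margin; the barrier in the conductor-like model of acetonitrile, left as it is, lies 0.8 kcal/mol from the value computed in the SMD model of acetonitrile.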